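In `C1=C[CH2:4][O:2]CCC1>>C1=C[C-:4]=[O+:2]CCC1.[H][H]`, H4a-H4b forms, C4-H4a breaks, C4-H4b breaks, and O2-C4 changes its order. This step is classed by the bonds that change in it: a hydrogen-hydrogen bond forms, two carbon-hydrogen bonds break and a carbon-oxygen single bond becomes a double bond; the other members are steps that start from one molecule, taken from two public data sets and computed anew, that share this pattern. In the steps of one class the same bonds change and the same ones share an atom; the members have at most 8 non-hydrogen atoms.

What is the starting molecule? `C1=C[CH2:4][O:2]CCC1` is a cyclic ether: a seven-membered ring of six carbons and one oxygen, with one carbon-carbon double bond in the ring. O2 is the ring oxygen and carries two single bonds, one to C4 and one to an unlabelled methylene carbon. Three methylene carbons in a row link that side of the oxygen to the double bond.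

What sits at the reacting carbon? C4 is a methylene carbon that stands between O2 and one carbon of the double bond, and it carries H4a and H4b.

Where do the hydrogens of the new bond come from? Both come from C4: C4-H4a breaks, C4-H4b breaks, and H4a-H4b forms between the two hydrogens.

What is new in the products? One reactant molecule gives two product molecules. One of them is `[H][H]`, dihydrogen, held by the new H4a-H4b bond. In the other, `[C-:4]1=[O+:2]CCCC=C1`, O2-C4 rises to a double bond; C4 now bears a formal negative charge and no hydrogen, and O2 bears a formal positive charge.

Which atoms form a ring at the saddle point? C4, H4a and H4b form a three-membered ring there, and O2 lies outside it.

In this class one molecule passes through the saddle point; level, geometries and harmonic frequencies: B3LYP-D3(BJ)/def2-SVP; an ideal gas, 298.15 K, 1 atm; barriers count from the minimum at the reactant end of the path. To the electronic barrier are added the changes in zero-point energy and thermal enthalpy and the entropy term, which is minus the temperature times the change in entropy. This step has an electronic barrier of 85.6 kcal/mol; in free energy it stands at 78.0 kcal/mol: a correction of -7.6 kcal/mol. By itself the entropy term is -0.8 kcal/mol: on one molecule's way to the saddle point, translation and nearly all rotation stay as they were. In the 64 steps counted for this class the median correction is -6.5 kcal/mol, four in five from -7.2 kcal/mol to -6.1 kcal/mol; this step's correction lies under that range. A margin of 0.7 kcal/mol around the electronic barrier less 6.5 kcal/mol took in at least four in five of these steps: keep it for a further step. Applied here the rule yields 79.1 kcal/mol, the calculation 78.0 kcal/mol; that leaves 1.1 kcal/mol, which is outside the margin. On the same geometries the more reliable ωB97M-V/def2-TZVP gives this step an electronic barrier of 92.8 kcal/mol.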